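`O=[C:2]1[C@H:4]2[C@@H](c3ccc(C(F)(F)F)cc3)C[C@H:8]([CH:7]=[CH:1]2)[O:5]1>>O=[C:2]=[O:5].FC(F)(F)c1ccc([C@H]2C[CH:8]=[CH:7][CH:1]=[CH:4]2)cc1`

`O=[C:2]1[C@@H:4]2[C@H](F)C[C@@H:8]([CH:7]=[CH:1]2)[O:5]1>>O=[C:2]=[O:5].F[C@@H]1C[CH:8]=[CH:7][CH:1]=[CH:4]1`

The two reactions shown share their class: either one, taken from left to right as drawn, is a retro-Diels-Alder loss of carbon dioxide from the bicyclic adduct of a 2-pyrone and an alkene.

One group separates the two substrates: where the 4-(trifluoromethyl)phenyl member carries a 4-(trifluoromethyl)phenyl ring, the fluoro member carries a single fluorine atom. On the left-hand side of each reaction stands one molecule, a bicyclic lactone. Its skeleton is a six-membered carbon ring with one double bond, spanned by a bridge of one carbon and one oxygen. The bridge carbon C2 is bonded to C4, the bridge oxygen O5 is bonded to C8, and the ring double bond lies between C1 and C7. On the right-hand side of each reaction stand two molecules: carbon dioxide, and a six-membered carbon ring with two double bonds that still bears the group.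

The bond changes are the same in both reactions. C4-C2 breaks and C8-O5 breaks, which takes the bridge off the ring. O5-C2 rises to a double bond, and C2 with its two oxygens is the carbon dioxide of the right-hand side. In the ring, C4-C1 rises to a double bond, C7-C8 rises to a double bond, and C1-C7 drops to a single bond.

On the left-hand side, the group stands on the unlabelled ring carbon bonded to C4, next to an atom whose bonds change, and a methylene carbon lies between that ring carbon and C8. On the right-hand side it stands on that same carbon, now next to the C4 end of the diene.

A difference of 1.0 kcal/mol or less is too close to call; above that, the lower reaction energy is the more negative or less positive one; at neither level is a structure relaxed again: reactants and products stand as optimised at B3LYP-D3(BJ)/def2-SVP; the four reaction energies are electronic energies, computed for the gas phase; one definition serves both members: right-hand side less left-hand side, taken between the separate, relaxed molecules of the two sides.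

At B3LYP-D3(BJ)/def2-SVP the reaction energy of the 4-(trifluoromethyl)phenyl member is -3.5 kcal/mol and that of the fluoro member -4.1 kcal/mol; with a difference of 0.6 kcal/mol no lower member is named.

At ωB97M-V/def2-TZVP the 4-(trifluoromethyl)phenyl member shows a reaction energy of -2.0 kcal/mol, the fluoro member one of -3.1 kcal/mol, so that the fluoro member lies 1.1 kcal/mol lower.

The difference, the fluoro member's reaction energy less the 4-(trifluoromethyl)phenyl member's, is itself a reaction energy: that of a formal exchange, the fluoro member's reaction run forwards and the 4-(trifluoromethyl)phenyl member's run backwards.

The 4-(trifluoromethyl)phenyl member's reaction energy shifts by +1.5 kcal/mol between B3LYP-D3(BJ)/def2-SVP and ωB97M-V/def2-TZVP; the fluoro member's shifts by +1.0 kcal/mol; with its sign, the difference is -0.6 kcal/mol before and -1.1 kcal/mol after the change, 0.5 kcal/mol apart.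

The count for this class covers 115 pairs built from 117 reactions: a pair's difference changes by a median of 0.4 kcal/mol, against 1.4 kcal/mol for a reaction energy alone, both as sizes; in eight pairs out of ten the change is 0.7 kcal/mol or less; of 53 pairs with a lower member at B3LYP-D3(BJ)/def2-SVP, that member is still the lower at ωB97M-V/def2-TZVP in 46, the other one in none, and the call is too close in 7; the pairs counted for the class include this pair.

Given a further pair from this class, take the difference as it stands at B3LYP-D3(BJ)/def2-SVP and use that value at ωB97M-V/def2-TZVP: eight pairs out of ten stay within 0.7 kcal/mol; in 46 of the 53 ranked pairs the lower member stays the same; single reaction energies are shifted at least twice as much, 1.4 kcal/mol against 0.4 kcal/mol in the median; the counts compare one setting with the other and give no verdict on either level.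

This pair: a change of 0.5 kcal/mol in the difference, within the 0.7 kcal/mol that covers eight pairs in ten; the call is too close at B3LYP-D3(BJ)/def2-SVP; at ωB97M-V/def2-TZVP the lower reaction energy belongs to the fluoro member.

How often such an estimate holds was counted on some computed cases of the class; for further cases it may hold less often.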